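Which bonds change in `C[Si:1](C)(C)[C:6](C1CC1)=[O:9]>>C[Si:1](C)(C)[O:9][C:6]C1CC1`, and what barrier does the step have?

One bond has to be made, Si1-O9, and one has to be broken, Si1-C6. As drawn, from left to right, this step is a 1,2-shift of silicon from carbon to oxygen in an acylsilane.

Start with the reactant, `C[Si:1](C)(C)[C:6](=[O:9])C1CC1`. Its C6 is a carbonyl carbon with three neighbours: Si1, O9 through a double bond, and one carbon of a cyclopropyl ring. That ring has three carbons, and none of its bonds is among those that change. The ring carbon bonded to C6 bears one hydrogen, and the other two ring carbons are methylene groups. Si1 carries three methyl groups and C6 as its fourth substituent; those methyl groups stay on Si1 on both sides of the arrow. O9 has C6 as its single neighbour and carries no hydrogen and no formal charge. Si1 and O9 are both attached to C6, one bond from it on either side.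

Read the right-hand side, `C[Si:1](C)(C)[O:9][C:6]C1CC1`, for what is new. With Si1-O9 in place and Si1-C6 gone, C6-O9 drops to a single bond. O9 now bears Si1 and C6, Si1 bears O9 and its three methyl groups, and C6 keeps O9 and the cyclopropyl ring: two bonds, no hydrogen, a carbene carbon as drawn. Both sides hold the same atoms, with no formal charge on either.

Geometries from B3LYP-D3(BJ)/def2-SVP; on them electronic energies in the gas phase, barriers from the reactant at its lowest located minimum. -6.8 kcal/mol: by so much this step's barrier moves from B3LYP-D3(BJ)/def2-SVP, 35.2 kcal/mol, to ωB97M-V/def2-TZVP, 28.4 kcal/mol. Among the 41 steps of its class computed alike the median move is -6.8 kcal/mol; between -7.7 kcal/mol and -6.7 kcal/mol lie eight of ten: this step lies inside that span. In eight of ten or more of these steps the class's median, added to the barrier at B3LYP-D3(BJ)/def2-SVP, gave the barrier at ωB97M-V/def2-TZVP to within 0.9 kcal/mol: on a next step of the class computed alike allow for that much. On this step itself 35.2 kcal/mol with the median added gives 28.4 kcal/mol, 0.0 kcal/mol from the 28.4 kcal/mol at ωB97M-V/def2-TZVP: within that allowance; taken as it is, the barrier at B3LYP-D3(BJ)/def2-SVP misses that at ωB97M-V/def2-TZVP by 6.8 kcal/mol; this step is one of the 41 steps counted.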